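`C[C:2](=[CH2:9])[N-:1][N+:8]#[C:5]c1cccc(F)c1`

Look first at what stays the same in both reactions. Each starts from one chain: a carbon C2 that holds a methyl group and a methylene end C9, then N1 with its negative charge, then N8 with its positive charge, triply bonded to C5. Here is the 3-fluorophenyl member as drawn: `C[C:2](=[CH2:9])[N-:1][N+:8]#[C:5]c1cccc(F)c1>>C[C:2]1=[N:1][N:8]=[C:5](c2cccc(F)c2)[CH2:9]1`. And here is the 2-chlorophenyl member: `C[C:2](=[CH2:9])[N-:1][N+:8]#[C:5]c1ccccc1Cl>>C[C:2]1=[N:1][N:8]=[C:5](c2ccccc2Cl)[CH2:9]1`.

What has to happen in each? You can read it off the drawings. C9 swings round to C5, the new bond C5-C9 forms, and a five-membered ring closes. Along the way, N1-C2 rises to a double bond, C5-N8 drops to a double bond and C2-C9 drops to a single bond.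

So what differs? Just the group on C5: 3-fluorophenyl in one reaction, 2-chlorophenyl in the other. The phenyl ring hangs directly on C5, an atom that gains a bond in this step, and the halogen sits out on that ring. That leaves you with some open questions. Does the swap touch the barrier? Does it touch the new bond at the transition state? Does it touch the place where the step ends?

Start with the barrier, and fix the convention now: unless something else is named, an energy here is an electronic energy at ωB97M-V/def2-TZVP on geometries from B3LYP-D3(BJ)/def2-SVP in the gas phase, and a barrier is counted from the reactant at its lowest located minimum. How far apart do the two members stand? From the 3-fluorophenyl member to the 2-chlorophenyl member the barrier in electronic energy above the reactant at its lowest located minimum at ωB97M-V/def2-TZVP//B3LYP-D3(BJ)/def2-SVP in the gas phase goes up by 1.7 kcal/mol, from 13.5 kcal/mol to 15.2 kcal/mol.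

Now look at the two transition states. When we talk about how far a bond has come, the bond orders are of Wiberg's kind, in the IAO basis, at B3LYP-D3(BJ)/def2-SVP. Where on the path do the two saddle points sit? The transition state is early in both members.

The group stands on C5. The bond to ask about is C5-C9. How long is it at each saddle point? C5-C9 at the transition state of the 3-fluorophenyl member, 2.41 Å, and that bond at the transition state of the 2-chlorophenyl member, 2.40 Å, are about the same.

Where does the step end? Each member arrives at its ring, `CC1=NN=C(c2cccc(F)c2)C1` for one and `CC1=NN=C(c2ccccc2Cl)C1` for the other. Put the two end points next to each other: the reaction energy in electronic energy between the reactant and the product, each at its lowest located minimum at ωB97M-V/def2-TZVP//B3LYP-D3(BJ)/def2-SVP in the gas phase for the 3-fluorophenyl member, -52.2 kcal/mol, is lower than that for the 2-chlorophenyl member, -50.0 kcal/mol.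

Finally, go back to the barrier and take it from the method that supplied the geometries, then set it beside the first pair of values: the barrier in electronic energy above the reactant at its lowest located minimum at B3LYP-D3(BJ)/def2-SVP in the gas phase for the 2-chlorophenyl member, 19.2 kcal/mol, is higher than that for the 3-fluorophenyl member, 17.2 kcal/mol.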